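The drawing `N#Cc1cccc(-[c:7]2[n:1][n:6][cH:5][n:9][n:4]2)c1.C[C:10]#[CH:11]>>C[C:10]1=[CH:11][C@@:7]2(c3cccc(C#N)c3)[N:1]=[N:6][C@@H:5]1[N:9]=[N:4]2` gives the reacting atoms their groups at once: C7 of the azine carries a phenyl ring with a cyano group in the meta position, C5 on the opposite side of the same six-membered ring carries hydrogen, and in the alkyne C10 carries a methyl group while C11 carries hydrogen. The step drawn here, read from left to right, is a Diels-Alder reaction of an azine with an alkyne. The azine ring holds two carbons and four nitrogens in the sequence C7, N1, N6, C5, N9, N4, with one nitrogen pair, N1 and N6, on one side of the ring and the other pair, N4 and N9, on the other. The alkyne spans the ring between its two carbons. As drawn, the aryl-bearing C7 meets the hydrogen-bearing alkyne end C11, and the hydrogen-bearing C5 meets the methyl-bearing C10. The bond C7-C11 forms, and the bond C5-C10 forms. C11-C10, a triple bond in the alkyne, is a double bond in the product. The ring bonds C7-N1, C7-N4, N6-C5 and N9-C5 each drop to a single bond, while N1-N6 and N4-N9 each rise to a double bond. The product is bicyclic: its bridgeheads C7 and C5 are joined by three two-atom bridges, each bridge a double bond, and each bridgehead now has four single bonds. Measured from the separated molecules, the two barriers share one level, B3LYP-D3(BJ)/def2-SVP, which also gave geometries and harmonic frequencies; each gas counts as ideal, 1 atm, 298.15 K; in this class two molecules meet at the saddle point. A free energy of activation holds more than the electronic barrier: the changes in zero-point energy and thermal enthalpy, and the entropy change times minus the temperature. This step's barrier is 14.1 kcal/mol in electronic energy and 27.2 kcal/mol in free energy: a correction of +13.1 kcal/mol. At the saddle point the two partners travel and tumble as one body; the free motion that is lost shows in the entropy term, +12.8 kcal/mol by itself. Counted over 182 of the class's steps, the correction has a median of +14.5 kcal/mol; the middle four fifths reach from +12.5 kcal/mol to +16.4 kcal/mol; the step told here lies inside that range. For a further step of the class: its electronic barrier plus 14.5 kcal/mol, margin 2.0 kcal/mol: enough in at least four of five counted steps. On this step the rule predicts 28.6 kcal/mol, the calculation finds 27.2 kcal/mol, 1.4 kcal/mol away, inside the margin.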